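In `CS[C:8]1=[C:1](C)[C@:10]2(F)[C:6](=O)[O:9][C@H:7]1[CH:11]=[CH:5]2>>O=[C:6]=[O:9].CS[c:8]1[cH:7][cH:11][cH:5][c:10](F)[c:1]1C`, the bonds to be broken are C10-C6 and C7-O9, and no bond is drawn as formed between atoms that start out unbonded. As drawn, from left to right, this step is a retro-Diels-Alder loss of carbon dioxide from the bicyclic adduct of a 2-pyrone and an alkyne. The reactant is a bicyclic lactone with C10 and C7 as its bridgeheads, joined by three bridges of two atoms each: C1 and C8, C5 and C11, and C6 and O9. C10 carries fluorine and C7 carries hydrogen. C1 bears a methyl group, C8 bears a methylthio group, and C6 bears the carbonyl oxygen. C6 and O9 leave with that oxygen as carbon dioxide, in which O9-C6 rises to a double bond. The six carbons C10, C1, C8, C7, C11 and C5 make up the benzene ring of the other product. In that ring, C10-C1, C10-C5, C7-C8 and C11-C7, all drawn single in the reactant, gain double-bond character. C1-C8 and C5-C11, drawn double in the reactant, become ring bonds of the benzene ring. The level is B3LYP-D3(BJ)/def2-SVP throughout, and the kind of energy is electronic; as its zero a barrier has the reactant at its lowest located minimum; a solvent model enters by single points alone, on the geometries optimised in the gas phase. For this step a barrier of 14.7 kcal/mol in the gas phase stands beside one of 13.1 kcal/mol in a conductor-like polarizable continuum model of acetonitrile; that makes a shift of -1.6 kcal/mol. In the class as counted, 367 steps, a median shift of -1.0 kcal/mol is found, and a span of -1.8 kcal/mol to -0.2 kcal/mol for eight of ten; this step, itself counted, lies within that span. Where a further step of this class comes in, to get the barrier in the conductor-like model of acetonitrile, take 1.0 kcal/mol off the one in the gas phase, the margin being 0.8 kcal/mol, the farthest that the span runs from its median; the margin speaks of the shift alone and leaves open whether the continuum model is right; at 0.8 kcal/mol the margin is over half of the median's 1.0 kcal/mol: the rule says which way the barrier shifts rather than how far. Worked through for this step, 14.7 kcal/mol less 1.0 kcal/mol equals 13.7 kcal/mol, beside 13.1 kcal/mol computed in the conductor-like model of acetonitrile, so that 0.6 kcal/mol lies between the two, inside the margin; without the 1.0 kcal/mol of the rule the gap is 1.6 kcal/mol.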